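`N/[N:4]=[C:6](O)/[CH:7]=[CH:8]/N`

Look at the ring before anything else. The reacting atoms N4, C6, C7 and C8 form a ring of four atoms at the transition state, and every bond that changes lies on it. The open chain is `N/[N:4]=[C:6](O)/[CH:7]=[CH:8]/N`, and the closed molecule is `N[N:4]1[C:6](O)=[CH:7][CH:8]1N`.

Read the chain with me. N4 is doubly bonded to C6 and bears an amino group. C6 bears the hydroxyl group and is singly bonded to C7. C7 is doubly bonded to C8, and C8 bears the other amino group. N4 and C8 are the two ends of this run of four atoms, and in the open molecule there is no bond between them.

Now read the product. What is new? C8-N4 forms, and with it a four-membered ring closes. C7-C8 drops to a single bond. C6-C7 rises to a double bond. C6-N4 drops to a single bond. One new bond, then, and three bonds that shift their order around it. The two amino groups and the hydroxyl group stay on the atoms that carried them.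

That leaves you with questions the drawing cannot answer. How long is C8-N4 where the bonds start to change, and what has the molecule paid in energy there? Where on the path does the transition state lie? How high is it? And what does C8-N4 look like at the far end of the stretch?

Two conventions, so that you can read what comes: charges are IAO charges and bond orders are Wiberg bond orders in the IAO basis. Also, the level is B3LYP-D3(BJ)/def2-SVP in the gas phase and the energies are given in electronic energy, unless something else is named; a barrier is counted from the minimum at the reactant end of the path.

Start at the reactant end and keep your eye on the two chain ends, N4 and C8. In the computed path, 1% into the stretch of the path in which the bonds change, the electronic energy at B3LYP-D3(BJ)/def2-SVP in the gas phase stands at 18.0 kcal/mol above the minimum at the reactant end of the path; C8-N4 is 2.46 Å long (bond order 0.10).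

Does the ring closure pass through any resting place on the way? As for the shape of the profile, the path runs in one stage.

Next, ask how far along you must go to meet the new bond at the midpoint of its own change. The bond orders say that C8-N4 reaches half of its change at 60% of the stretch of the path in which the bonds change.

And the top? On this path the transition state comes at 66% of that stretch. How does that place it? Judged by how far the bond changes have come, the transition state is central.

How high is that top? The ring closure has a barrier of 37.9 kcal/mol in electronic energy above the minimum at the reactant end of the path at B3LYP-D3(BJ)/def2-SVP in the gas phase. Single-point energies on the same geometries give a barrier of 37.1 kcal/mol in electronic energy above the minimum at the reactant end of the path at ωB97M-V/def2-TZVP//B3LYP-D3(BJ)/def2-SVP in the gas phase.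

Now walk past the top to the product end and look once again at N4 and C8, this time as neighbours in the ring. There, 100% into the stretch of the path in which the bonds change, the electronic energy at B3LYP-D3(BJ)/def2-SVP in the gas phase stands at 32.8 kcal/mol above the minimum at the reactant end of the path; C8-N4 is 1.61 Å long (bond order 0.80).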